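`FC(F)(F)[C:6]#[CH:3].C1CO[BH:9]O1>>FC(F)(F)/[CH:6]=[CH:3]/[B:9]1OCCO1`

`c1cc([C:6]#[CH:3])co1.C1CO[BH:9]O1>>c1cc(/[CH:6]=[CH:3]/[B:9]2OCCO2)co1`

The two reactions shown share their class: either one, taken from left to right as drawn, is a hydroboration of an alkyne by a free monomeric borane, boron and hydrogen adding to one side over four centres.

Both reactions share the borane on the left-hand side: a five-membered ring of one boron, two oxygens and two carbons, with a hydrogen on the boron. In that borane the boron is B9 and its hydrogen is H9. Its partner on the left-hand side, in the trifluoromethyl member and in the 3-furyl member alike, is a terminal alkyne, whose end carbon C3 carries a hydrogen and whose inner carbon C6 carries the varied group. The right-hand side of each reaction is a single molecule, an alkene with the boron ring on C3 and the former H9 on C6. Two bonds form, C3-B9 and C6-H9, and B9-H9 breaks. C3-C6, a triple bond on the left-hand side, is a double bond on the right-hand side. The one group changed from member to member is the substituent on C6: a trifluoromethyl group, bound through its carbon, in the trifluoromethyl member, and a furan ring, bound through a ring carbon, in the 3-furyl member. On both sides of each reaction this group stands directly on C6, an atom whose bonds change, and one atom away from C3.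

Reaction energies are ranked with their signs, the more negative being the lower, and not ranked at 1.0 kcal/mol or less apart; reactants and products keep their gas-phase structures, and the solvent model is applied to these in a single-point calculation; both reaction energies are defined alike: the difference between the separate, relaxed molecules of the two sides, with the left-hand side subtracted; the level B3LYP-D3(BJ)/def2-SVP and electronic energy are common to the four reaction energies.

In the gas phase the reaction energy of the trifluoromethyl member is -60.8 kcal/mol and that of the 3-furyl member -54.8 kcal/mol; the two differ by 6.0 kcal/mol, with the trifluoromethyl member the lower.

The reaction energies in a conductor-like polarizable continuum model of acetonitrile are -59.3 kcal/mol (the trifluoromethyl member) and -53.1 kcal/mol (the 3-furyl member); the difference comes to 6.2 kcal/mol, and the lower value belongs to the trifluoromethyl member.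

Subtracting the trifluoromethyl member's reaction energy from the 3-furyl member's gives the energy of a formal exchange: the 3-furyl member's reaction forwards, the trifluoromethyl member's backwards.

Putting the conductor-like model of acetonitrile in place of the gas phase shifts the trifluoromethyl member's reaction energy by +1.5 kcal/mol and the 3-furyl member's by +1.7 kcal/mol; the difference between the two changes by 0.2 kcal/mol, from +6.0 kcal/mol to +6.2 kcal/mol.

For this class the count runs over 75 pairs, which draw on 50 reactions: one reaction energy shifts by 2.0 kcal/mol and a pair's difference by 0.2 kcal/mol (median sizes); in eight pairs out of ten the difference changes by 0.5 kcal/mol at most; for the 50 pairs that can be ranked in the gas phase, the ranking in the conductor-like model of acetonitrile is the same in 48, reversed in none and too close to call in 2; that count includes this pair.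

If the pair is a new one of this class, carry the difference in the gas phase over unchanged; eight times out of ten the difference in the conductor-like model of acetonitrile lies within 0.5 kcal/mol of that; of the 50 ranked pairs the ranking survives in 48; for a single reaction energy the median shift is 2.0 kcal/mol, two times the difference's 0.2 kcal/mol or more; agreement between the two settings is counted; the accuracy of the continuum model is a separate matter.

Carried over unchanged, this pair's difference would be off by 0.2 kcal/mol, within the 0.5 kcal/mol allowed; the ranking is the same both times: the trifluoromethyl member lies lower in the gas phase and in the conductor-like model of acetonitrile.

How often such an estimate holds was counted on some computed cases of the class; for further cases it may hold less often.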